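`[N-:2]=[N+:6]=[O:5].CNC(=O)[CH:4]=[CH2:8]>>CNC(=O)[C@@H:4]1[N:2]=[N:6][O:5][CH2:8]1`

`[N-:2]=[N+:6]=[O:5].CC(C)(C)[CH:4]=[CH2:8]>>CC(C)(C)[C@H:4]1[N:2]=[N:6][O:5][CH2:8]1`

The two reactions drawn here belong to one class: read from left to right, each is a 1,3-dipolar cycloaddition of nitrous oxide to an alkene.

The single change: the methylcarbamoyl member carries a methylcarbamoyl group on C4 where the tert-butyl member carries a tert-butyl group. In the methylcarbamoyl member, a carbonyl carbon sits on C4, and the amide nitrogen on that carbon bears one methyl and one hydrogen. In the tert-butyl member, a quaternary carbon with three methyls sits on C4. Either way, the group stands directly on an atom that gets a new bond. The rest of the drawing is common to both. Nitrous oxide has N2 at one end with the negative charge, N6 in the middle with the positive charge, and O5 at the other end. In the alkene, C4 is double-bonded to the terminal methylene carbon C8. Two bonds form: O5-C8 and N2-C4. No bond breaks as drawn. C8-C4 drops to a single bond. O5-N6 drops to a single bond. Each product is a five-membered ring of C4, N2, N6, O5 and C8, with a double bond between N2 and N6 and the group on C4.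

Each structure is the one optimised at B3LYP-D3(BJ)/def2-SVP, whatever the level of its energy; both members' barriers are counted from the separated molecules; gaps of 1.0 kcal/mol or less are left uncalled; every barrier below is an electronic energy in the gas phase.

At B3LYP-D3(BJ)/def2-SVP the barrier is 22.3 kcal/mol for the methylcarbamoyl member and 23.6 kcal/mol for the tert-butyl member; between the two lies a gap of 1.3 kcal/mol, the methylcarbamoyl member being the lower.

The methylcarbamoyl member comes to a barrier of 25.4 kcal/mol at B3LYP-D3(BJ)/def2-TZVP, the tert-butyl member to one of 26.9 kcal/mol, a gap of 1.5 kcal/mol with the methylcarbamoyl member as the lower.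

Set against B3LYP-D3(BJ)/def2-SVP, B3LYP-D3(BJ)/def2-TZVP moves the methylcarbamoyl member's barrier by +3.1 kcal/mol and the tert-butyl member's by +3.3 kcal/mol: the gap (the tert-butyl member's barrier less the methylcarbamoyl member's) goes from +1.3 kcal/mol to +1.5 kcal/mol and so moves by 0.2 kcal/mol.

With 214 pairs of 201 reactions of this class counted, a gap moves by 0.2 kcal/mol in the median where a barrier moves by 3.3 kcal/mol (sizes alone), and by 0.5 kcal/mol or less in eight pairs of ten; the order that is called at B3LYP-D3(BJ)/def2-SVP, in 120 pairs, stands at B3LYP-D3(BJ)/def2-TZVP in 111, is turned round in none and is too close to call in 9; this pair is one of those counted.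

Should a further pair of this class come up, the gap at B3LYP-D3(BJ)/def2-SVP stands for the gap at B3LYP-D3(BJ)/def2-TZVP, give or take 0.5 kcal/mol in eight cases of ten; a barrier by itself moves by 3.3 kcal/mol in the median, at least twice as far as a gap (0.2 kcal/mol); these numbers leave aside how near either level comes to the truth.

This pair's gap moves by 0.2 kcal/mol, within the allowance of 0.5 kcal/mol; and the order stands: the lower barrier is the methylcarbamoyl member's at B3LYP-D3(BJ)/def2-SVP and at B3LYP-D3(BJ)/def2-TZVP.

How often such an estimate holds was counted on some computed cases of the class; for further cases it may hold less often.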